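Here is today's case, and you can start from the drawing alone: `c1cncc(C/[C:2](=[O+:3]/[O-:4])[CH2:7]c2cccnc2)c1>>c1cncc(C/[C:2]([O:3][OH:4])=[CH:7]\c2cccnc2)c1`. Read the left side with me. C2 is the central carbon. It carries O3, which bears the formal positive charge, and O3 carries O4, which bears the formal negative charge. Next to C2 stand two methylene groups, and each of them bears a pyridine ring. C7 is one of these methylene carbons, and H7 is one of its two hydrogens. Now the right side. The former H7 sits on O4, both formal charges are gone, and C7 keeps its ring and one hydrogen. The other methylene group and its ring look the same on both sides.

As drawn, from left to right, this step is a 1,4-shift of a hydrogen from the syn alkyl group of a carbonyl oxide to its end oxygen.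

What must change to get from left to right? Trace the chain from H7 through C7, C2 and O3 to O4, and you can list it yourself. H7-C7 breaks and H7-O4 forms. C2-O3 drops to a single bond, and C7-C2 rises to a double bond. That much the drawing gives you. The rest comes from the calculation, and two conventions come with it. For everything below, the level is B3LYP-D3(BJ)/def2-SVP in the gas phase and the energies are given in electronic energy, unless something else is named; a barrier is counted from the minimum at the reactant end of the path. For the bonds, bond orders are Wiberg bond orders in the IAO basis.

Keep your eye on H7 and its two neighbours, C7 and O4. Where does H7 stand between them at our opening point on the path? 6% into the stretch of the path in which the bonds change, the electronic energy at B3LYP-D3(BJ)/def2-SVP in the gas phase stands at 4.8 kcal/mol above the minimum at the reactant end of the path; H7-O4 is 1.88 Å long (bond order 0.07), H7-C7 is 1.12 Å long (0.83).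

Now for the saddle point. Where does the transition state lie? The transition state lies at 36% of the stretch of the path in which the bonds change. And how high is it? The calculation gives a barrier of 13.6 kcal/mol in electronic energy above the minimum at the reactant end of the path at B3LYP-D3(BJ)/def2-SVP in the gas phase. Beside it stands a barrier of 13.8 kcal/mol in electronic energy above the minimum at the reactant end of the path at ωB97M-V/def2-TZVP//B3LYP-D3(BJ)/def2-SVP in the gas phase. How far have the bond changes come at that point? Judged by how far the bond changes have come at the transition state, 42% on average (under 40% early, over 60% late), the transition state is central; the per cent of the stretch says where it lies on the way, which is another measure. Along the path the bonds change in one stage.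

Cross the saddle point with me. What do H7-C7 and H7-O4 look like on its far side? 74% into the stretch of the path in which the bonds change, the electronic energy at B3LYP-D3(BJ)/def2-SVP in the gas phase stands at 4.7 kcal/mol below the minimum at the reactant end of the path; H7-O4 is 0.99 Å long (bond order 0.76), H7-C7 is 1.82 Å long (0.08).

The point at 74% of that stretch is not the path's end: its energy stands 12.0 kcal/mol above the minimum at the product end of the path. For the step, the calculation finds a -16.7 kcal/mol reaction energy in electronic energy between the minima at the two ends of the path at B3LYP-D3(BJ)/def2-SVP in the gas phase.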